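Both reactions begin from the same peroxy acid, `N#Cc1cccc([C:5](=[O:8])[O:4][OH:6])c1`. In it O6 carries H6 and is bonded to O4, while C5 bears the carbonyl oxygen O8 and the ring with its cyano group. In the hydrogen member the partner is `[CH2:1]=[CH2:9]`, with only hydrogen on C1 and on C9, and the reaction as drawn is `[CH2:1]=[CH2:9].N#Cc1cccc([C:5](=[O:8])[O:4][OH:6])c1>>[CH2:1]1[CH2:9][O:6]1.N#Cc1cccc([C:5]([OH:8])=[O:4])c1`. The acetoxy member replaces one hydrogen on C9 by an acetoxy group, giving `CC(=O)O[CH:9]=[CH2:1]` and the reaction `CC(=O)O[CH:9]=[CH2:1].N#Cc1cccc([C:5](=[O:8])[O:4][OH:6])c1>>CC(=O)O[C@H:9]1[CH2:1][O:6]1.N#Cc1cccc([C:5]([OH:8])=[O:4])c1`. The change therefore sits directly on a reacting atom, and C1 remains a methylene end in both members. The drawn bond changes are the same in the two reactions: C1-O6, C9-O6 and H6-O8 form, while O6-O4 and O6-H6 break. C1-C9 and C5-O8 drop to single bonds, C5-O4 rises to a double bond, and a three-membered ring closes.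

The forecaster pictured the alkene as the nucleophile and O6 as the electrophile. It reasoned that the barrier would depend on how electron-rich the alkene was. The forecaster judged that the oxygen on C9 would withdraw electrons through the bonds and that the ester carbonyl would drain its lone pair. It thought that the lone pair would still donate into the double bond and stabilise positive character at C9. The forecaster concluded that this donation would outweigh the withdrawal. The forecaster expected the acetoxy member to have the lower barrier and guessed a figure for the gap.

Here the level is ωB97M-V/def2-TZVP//B3LYP-D3(BJ)/def2-SVP in the gas phase, energies are told in electronic energy and a barrier is measured from the separated molecules, save where something else is named. The blind forecast that the acetoxy member would have the lower barrier holds: the barrier in electronic energy above the separated molecules at ωB97M-V/def2-TZVP//B3LYP-D3(BJ)/def2-SVP in the gas phase for the hydrogen member, 23.4 kcal/mol, is higher than that for the acetoxy member, 21.1 kcal/mol. As for the size of the gap, the blind forecast of 2.0 kcal/mol for the gap by which the acetoxy member would lie below the other, both barriers taken in electronic energy above the separated molecules at ωB97M-V/def2-TZVP//B3LYP-D3(BJ)/def2-SVP in the gas phase, came out 0.3 kcal/mol too small, which counts as a hit. In the calculation, the barrier in electronic energy above the separated molecules at ωB97M-V/def2-TZVP//B3LYP-D3(BJ)/def2-SVP in the gas phase of the acetoxy member lies 2.3 kcal/mol below that of the hydrogen member.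

What do the two transition states show, bond by bond? To follow the bonds, note that bond orders are Wiberg bond orders in the IAO basis, at B3LYP-D3(BJ)/def2-SVP. The transition state is early in both members. The two members are about the same in the mean share of their change in bond order that the several forming and breaking bonds have made, the share of its change in bond order that C1-O6 has made and the share of its change in bond order that O6-O4 has made, all at the transition state.

What of the bond at the substituted carbon, C9-O6? The share of its change in bond order that C9-O6 has made at the transition state of the acetoxy member, 23%, is smaller than that at the transition state of the hydrogen member, 34%. Within the hydrogen member, the two bonds to the alkene carbons can be compared directly: at the transition state of the hydrogen member, C1-O6 and C9-O6 are about equally far along. In the acetoxy member the comparison available for this bond is with the peroxide bond: at the transition state of the acetoxy member, O6-O4 is further along than C9-O6.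

The two bonds to H6 track its shift within the peroxy acid. The share of its change in bond order that O6-H6 has made at the transition state of the hydrogen member, 12%, is larger than that at the transition state of the acetoxy member, 6%, and the share of its change in bond order that H6-O8 has made at the transition state of the hydrogen member, 17%, is larger than that at the transition state of the acetoxy member, 8%. Each member also places this proton shift against its other bonds. C9-O6 is further along than H6-O8 at the transition state of the hydrogen member. At the transition state of the acetoxy member, H6-O8 and O6-H6 are about equally far along.

How evenly do the bonds change across the step? The synchronicity at the transition state of the hydrogen member, 0.75, is larger than that at the transition state of the acetoxy member, 0.63.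

The step ends with the three-membered rings `C1CO1` and `CC(=O)O[C@H]1CO1`, each beside the acid `N#Cc1cccc(C(=O)O)c1`. For these two endpoints, the reaction energy in electronic energy between the separate, relaxed molecules of the two sides at ωB97M-V/def2-TZVP//B3LYP-D3(BJ)/def2-SVP in the gas phase for the hydrogen member, -49.4 kcal/mol, is higher than that for the acetoxy member, -51.9 kcal/mol. A second pair of barriers comes from the geometry calculations: the barrier in electronic energy above the separated molecules at B3LYP-D3(BJ)/def2-SVP in the gas phase for the acetoxy member, 9.3 kcal/mol, is lower than that for the hydrogen member, 13.5 kcal/mol.

Does the progress of C9-O6 at the transition state go along with the barrier here?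

In this pair the lower barrier in electronic energy above the separated molecules at ωB97M-V/def2-TZVP//B3LYP-D3(BJ)/def2-SVP in the gas phase goes with the smaller share of its change in bond order that C9-O6 has made at the transition state.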